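Two esters stand side by side, `C[C:9](=[O:3])/[CH:8]=[CH:6]\[O:5][C:2](=O)c1ccc(C(C)=O)cc1` and `COC(=O)C[C:2](=O)[O:5]/[CH:6]=[CH:8]\[C:9](C)=[O:3]`. In each, the carbonyl carbon C2 is bonded to O5, O5 is bonded to C6, C6 is double-bonded to C8, and C8 is joined to C9, which bears a methyl group and is double-bonded to O3. The two differ in one group only. That group sits directly on C2, the atom at which one bond forms and another breaks: a 4-acetylphenyl ring in one ester, a (methoxycarbonyl)methyl chain in the other. For the 4-acetylphenyl member the step is drawn as `CC(=O)c1ccc([C:2](=O)[O:5]/[CH:6]=[CH:8]\[C:9](C)=[O:3])cc1>>CC(=O)c1ccc([C:2](=O)[O:3]/[C:9](C)=[CH:8]\[CH:6]=[O:5])cc1`, and for the (methoxycarbonyl)methyl member as `COC(=O)C[C:2](=O)[O:5]/[CH:6]=[CH:8]\[C:9](C)=[O:3]>>COC(=O)C[C:2](=O)[O:3]/[C:9](C)=[CH:8]\[CH:6]=[O:5]`. In both, O3-C2 forms and O5-C2 breaks. In the same step C8-C6 drops to a single bond, C9-C8 rises to a double bond, C6-O5 rises to a double bond and O3-C9 drops to a single bond.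

The forecaster reasoned that the comparison would turn on how each group acts on the electrophilicity of C2 at the transition state and on how far it stabilizes the starting carbonyl. The ester of the (methoxycarbonyl)methyl group should pull electron density through the methylene and leave C2 electron-poor. That methylene should also keep the ester from delocalizing into the carbonyl. The forecaster pictured C2 turning tetrahedral at the transition state, helped by this pull. The ring of the 4-acetylphenyl group should conjugate with the carbonyl and lower the energy of the reactant, and part of that conjugation would be surrendered at the transition state. The para acetyl group was thought to compensate only in part. The forecaster expected the (methoxycarbonyl)methyl member to have the lower barrier, by a gap that it guessed in advance.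

Energies are given in electronic energy at ωB97M-V/def2-TZVP//B3LYP-D3(BJ)/def2-SVP in the gas phase, unless something else is named, and a barrier is counted from the reactant at its lowest located minimum. The blind forecast that the (methoxycarbonyl)methyl member would have the lower barrier holds: the barrier in electronic energy above the reactant at its lowest located minimum at ωB97M-V/def2-TZVP//B3LYP-D3(BJ)/def2-SVP in the gas phase for the (methoxycarbonyl)methyl member, 17.4 kcal/mol, is lower than that for the 4-acetylphenyl member, 20.0 kcal/mol. Set side by side, the barrier in electronic energy above the reactant at its lowest located minimum at ωB97M-V/def2-TZVP//B3LYP-D3(BJ)/def2-SVP in the gas phase of the (methoxycarbonyl)methyl member lies 2.6 kcal/mol below that of the 4-acetylphenyl member. On its size, the blind forecast of 2.5 kcal/mol for the gap by which the (methoxycarbonyl)methyl member would lie below the other, both barriers taken in electronic energy above the reactant at its lowest located minimum at ωB97M-V/def2-TZVP//B3LYP-D3(BJ)/def2-SVP in the gas phase, came out 0.1 kcal/mol too small, which counts as a hit.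

Bond orders are Wiberg bond orders in the IAO basis and charges are IAO charges, at B3LYP-D3(BJ)/def2-SVP. How far have O3-C2 and O5-C2 come at the transition state, and what charges sit on O3, O5 and C2? The two members are about the same in the share of its change in bond order that O3-C2 has made, the share of its change in bond order that O5-C2 has made, the charge on O3, the charge on O5 and the charge on C2, all at the transition state. O3-C2 and O5-C2 are about equally far along at the transition state of the (methoxycarbonyl)methyl member. Along the path, the transition state is central in both members. Where the step ends, the reaction energy in electronic energy between the separate, relaxed molecules of the two sides at ωB97M-V/def2-TZVP//B3LYP-D3(BJ)/def2-SVP in the gas phase for the (methoxycarbonyl)methyl member, 3.2 kcal/mol, is lower than that for the 4-acetylphenyl member, 5.4 kcal/mol. At the level of the geometries, the barrier in electronic energy above the reactant at its lowest located minimum at B3LYP-D3(BJ)/def2-SVP in the gas phase for the (methoxycarbonyl)methyl member, 14.9 kcal/mol, is lower than that for the 4-acetylphenyl member, 18.9 kcal/mol.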